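Groups first, straight off the drawing: `C/[CH:4]=[CH:8]/[CH:2]=[CH:5]\[C:7](Cc1ccccc1)=[C:9]=O>>C[C@H:4]1[CH:8]=[CH:2][CH:5]=[C:7](Cc2ccccc2)[C:9]1=O`. C4 stands at one end of the open chain and bears a methyl group and one hydrogen. C9 stands at the other end: it is the middle carbon of a ketene, doubly bonded to C7 on one side and to the oxygen on the other, with no hydrogen on it. C7 bears a benzyl group, whose methylene links it to the phenyl ring, and it is also bonded to C5. C8, C2 and C5 bear one hydrogen each and no other group. Along the chain, C8-C4 and C5-C2 are drawn as double bonds, C2-C8 and C7-C5 as single bonds, and C9-C7 as one of the two adjacent double bonds of the ketene. C5-C2 is drawn cis, with C8 and C7 on the same side of it. C8-C4 is drawn trans, with the methyl group opposite C2.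

Now the product. C4, C8, C2, C5, C7 and C9 make up a six-membered ring of carbon atoms, so the two chain ends are now bonded to each other. C4 is a saturated ring carbon with the methyl group, its hydrogen, C8 and C9 around it, and it is drawn as a stereocentre with one configuration. C9 is a ketone carbon between C4 and C7 and still bears the oxygen. C7 still bears the benzyl group. The ring has two double bonds, C7-C5 and C2-C8, joined by the single bond C5-C2, so the product is a cyclohexadienone. No hydrogen changes place and no atom enters or leaves, so reactant and product are isomers. One new bond, C9-C4, has to form, nothing breaks, and every other change is a bond order shifting around the ring being closed.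

Energies are electronic, at B3LYP-D3(BJ)/def2-SVP; the barrier is counted from the minimum at the reactant end of the path; each number in a solvent rests on single points at the gas-phase geometries and is set against the gas phase; 0.5 kcal/mol or less counts as about the same. In the calculation, this ring closure has a barrier of 5.4 kcal/mol in the gas phase. In acetonitrile the conductor-like model lowers the barrier by 0.2 kcal/mol and SMD lowers it by 0.1 kcal/mol: both count as about the same as in the gas phase. In toluene the conductor-like model lowers the barrier by 0.1 kcal/mol and SMD leaves it unchanged to the tenth of a kcal/mol: both count as about the same as in the gas phase. In the conductor-like model the barrier comes out about the same in acetonitrile and in toluene: 0.1 kcal/mol apart. The charges are IAO charges. The labelled atoms are C4, C8, C2, C5, C7 and C9, the ring carbons of the product as drawn, and at them C9-C4 forms, C7-C5 rises to a double bond, C2-C8 rises to a double bond, C9-C7 drops to a single bond, C5-C2 drops to a single bond and C8-C4 drops to a single bond. The labelled atoms bear 0.13 e less charge, whatever its sign, at the transition state than at the reactant end of the path. Take 100 steps computed alike whose labelled atoms bear over 0.10 e less charge, signs aside, at the transition state: acetonitrile in the conductor-like model lowers the barrier in 31 of them, leaves it about the same in 35 and raises it in 34; this step is among the 35 with about the same barrier; in SMD acetonitrile leaves this step's barrier about the same.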